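Two bonds have to be made in `C1CC1/[CH:2]=[CH:6]/[CH:8]=[CH2:1].FC(F)[CH:7]=[O:4]>>FC(F)[C@H:7]1[C@H:2](C2CC2)[CH:6]=[CH:8][CH2:1][O:4]1`: C2-C7 and C1-O4. C2-C6 drops to a single bond, C8-C1 drops to a single bond, C6-C8 rises to a double bond and C7-O4 drops to a single bond. The cyclopropyl group stays on C2, the difluoromethyl group stays on C7, and the product is a ring of six atoms that holds O4. The transition state of this step is exo, with the difluoromethyl group as the reference group. The step drawn here, read from left to right, is a hetero-Diels-Alder reaction of a diene with a heterodienophile.

How high is the barrier of this step? A sceptic wants three things known before accepting any figure. What kind of energy is meant? Which level of theory stands behind it? What does the medium do to it?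

Start with a convention: unless something else is named, barriers are counted from the separated molecules and given in electronic energy, in the gas phase, at ωB97M-V/def2-TZVP//B3LYP-D3(BJ)/def2-SVP. For this saddle point the calculation returns a barrier of 22.7 kcal/mol in electronic energy above the separated molecules at ωB97M-V/def2-TZVP//B3LYP-D3(BJ)/def2-SVP in the gas phase.

That figure is a bare electronic energy. What becomes of it once vibrations count? With zero-point energy the step has a barrier of 25.1 kcal/mol in electronic energy with zero-point energy above the separated molecules at ωB97M-V/def2-TZVP//B3LYP-D3(BJ)/def2-SVP in the gas phase. And enthalpy? Here the step shows a barrier of 24.0 kcal/mol in enthalpy above the separated molecules at ωB97M-V/def2-TZVP//B3LYP-D3(BJ)/def2-SVP in the gas phase.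

Now the quantity that people often mean by the word barrier has to be pinned down. The free energy of activation is the difference in free energy between the transition state and the separated molecules, at a stated temperature and standard state. In the harmonic treatment the step has a barrier of 39.2 kcal/mol in free energy (harmonic, 1 atm) above the separated molecules at ωB97M-V/def2-TZVP//B3LYP-D3(BJ)/def2-SVP in the gas phase. Does the handling of the low modes matter? With the low modes after Grimme, the step has a barrier of 39.6 kcal/mol in free energy (low modes after Grimme, 1 atm) above the separated molecules at ωB97M-V/def2-TZVP//B3LYP-D3(BJ)/def2-SVP in the gas phase. And the standard state? The harmonic treatment then brings a barrier of 37.3 kcal/mol in free energy (harmonic, 1 M) above the separated molecules at ωB97M-V/def2-TZVP//B3LYP-D3(BJ)/def2-SVP in the gas phase, and the low modes after Grimme bring a barrier of 37.7 kcal/mol in free energy (low modes after Grimme, 1 M) above the separated molecules at ωB97M-V/def2-TZVP//B3LYP-D3(BJ)/def2-SVP in the gas phase.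

Everything so far rests on one set of structures and one method for the energy. What if the structures stay and the method changes? Side by side, keeping the structures of the saddle point and of the minima on both sides as B3LYP-D3(BJ)/def2-SVP gave them, the barrier in electronic energy above the separated molecules in the gas phase is 15.2 kcal/mol at B3LYP-D3(BJ)/def2-SVP, 14.3 kcal/mol at B3LYP-D3(BJ)/6-31G(d), 19.2 kcal/mol at ωB97X-D/def2-SVP, 24.8 kcal/mol at ωB97X-D/def2-TZVP and 22.7 kcal/mol at ωB97M-V/def2-TZVP.

One question remains: does a continuum medium move the barrier? Acetonitrile comes first: the barrier, counted from the separated molecules, rises by 1.4 kcal/mol on the way from the gas phase into a conductor-like polarizable continuum model of acetonitrile, at B3LYP-D3(BJ)/def2-SVP, in electronic energy. Toluene comes next: the barrier, counted from the separated molecules, moves by 0.8 kcal/mol on the way from the gas phase into a conductor-like polarizable continuum model of toluene, at B3LYP-D3(BJ)/def2-SVP, in electronic energy: the two values count as about the same.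

Where does the step lead? The path shows a reaction energy that comes to -27.6 kcal/mol in electronic energy between the minima at the two ends of the path at B3LYP-D3(BJ)/def2-SVP in the gas phase. The step has a reaction energy that comes to -30.6 kcal/mol in electronic energy between the minima at the two ends of the path at ωB97M-V/def2-TZVP//B3LYP-D3(BJ)/def2-SVP in the gas phase.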